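Start with the groups that sit on the reacting atoms in this drawing: `C[C@@H:6]1[CH:1]=[C:4](c2ccccc2F)[CH2:5][N:7]=[N:2]1>>C/[CH:6]=[CH:1]/[C:4](c1ccccc1F)=[CH2:5].[N:7]#[N:2]`.

As drawn, from left to right, this step is a retro-Diels-Alder loss of dinitrogen from a 3,6-dihydropyridazine to a diene.

What do you see on the left? One molecule, a six-membered ring of four carbons and two nitrogens, with the ring atoms running C6, C1, C4, C5, N7, N2 and back to C6. Take the carbons in turn. C6 carries a methyl group and one hydrogen, and it is a stereocentre as drawn. C1 carries one hydrogen. C4 carries a fluorophenyl group: a benzene ring with fluorine on the carbon next to the point of attachment. C5 is a methylene carbon, with two hydrogens and no other group. And the nitrogens? N2 and N7 carry nothing beyond their ring bonds. The ring holds two double bonds as drawn: C1-C4 between carbons and N7-N2 between nitrogens. Each nitrogen is held to one ring carbon by a single bond: N2 to C6, N7 to C5.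

Which bonds change? Two bonds break, C6-N2 and C5-N7, and no bond forms. The other four changes are changes of bond order. C6-C1 rises to a double bond, C4-C5 rises to a double bond, and C1-C4 drops to a single bond. N7-N2 rises to a triple bond.

What is new on the right? The ring is gone, and an open chain stands beside dinitrogen. C6 keeps its methyl group and its hydrogen, but it is no longer a stereocentre, and its new double bond is drawn as E. C4 keeps the fluorophenyl group, and C5 is now a methylene end.

In this class one molecule passes through the saddle point; level, geometries and harmonic frequencies: B3LYP-D3(BJ)/def2-SVP, gas phase; both barriers count from the reactant at its lowest located minimum.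

Zero-point energy is what a molecule's vibrations keep at absolute zero; a barrier takes in its change from starting point to saddle point.

9.9 kcal/mol in electronic energy, 8.2 kcal/mol with zero-point energy: a correction of -1.7 kcal/mol.

Over 337 counted reactions of the class: a median of -1.8 kcal/mol, -2.0 kcal/mol to -1.6 kcal/mol for four in five.

A margin of 0.2 kcal/mol around the electronic barrier less 1.8 kcal/mol took in at least four in five of these reactions: keep it for a further reaction.

What the median correction gives here, 8.1 kcal/mol, misses the computed 8.2 kcal/mol by 0.1 kcal/mol: inside the margin.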